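The carbon that carries the imidazole ring, attached through nitrogen, and the para-substituted phenyl ring with its fluorophenyl group keeps all its groups and its configuration on both sides of the step: `[RhH:5]<-1(<-[C-:1]#[O+])(<-[P](C2CCCCC2)(C2CCCCC2)C2CCCCC2)(<-[CH:4]([C@H](n2ccnc2)c2ccc(-c3ccc(F)cc3)cc2)=[CH2:3]1)<-[C-]#[O+]>>[Rh:5](<-[C-:1]#[O+])([C@H:4]([C@H](n1ccnc1)c1ccc(-c2ccc(cc2)F)cc1)[CH3:3])(<-[P](C1CCCCC1)(C1CCCCC1)C1CCCCC1)<-[C-]#[O+]`. An arrow marks a ligand atom that lends electrons to the metal, and neighbouring carbons with arrows are held side-on as one unit. In kind, the step is an insertion of an alkene into a rhodium-hydrogen bond that gives the branched alkyl. At the start Rh5 carries tricyclohexylphosphine and two carbon monoxide ligands. The alkene is a terminal vinyl group: C3 is its outer methylene carbon, and C4 bears the side chain. Energies and coordinates come from OrbMol v2 (a neural network potential). By the drawing, C3-H5 forms, and Rh5-H5 and Rh5-C3 break. The product keeps Rh5-C4 as its metal-alkyl bond, C3 ends as a methyl group on C4, and C4 becomes a new stereocentre. At the start the alkene lies across the line from Rh5 to H5, so its turn is part of the climb.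

How far has the hydrogen travelled when the top of the climb is reached? Rh5-H5 is 1.56 Å in the first minimum and 1.62 Å at the transition state. At the transition state C3-H5 is 1.53 Å, in the second minimum 1.09 Å. Does the alkene still hold the metal through both of its carbons at that point? At the transition state Rh5-C3 comes to 2.30 Å, and Rh5-C4 is 2.26 Å in the transition structure. How much of the alkene bond survives there? At the saddle point C4-C3 is 1.41 Å; it is 1.40 Å in the first minimum and 1.53 Å in the second minimum. What path does the hydrogen take between metal and carbon? The angle C4-Rh5-H5 measures 77° at the saddle, and the angle Rh5-H5-C3 is 94° at the saddle. Does the carbonyl ligand labelled C1 respond as the alkyl forms? Rh5-C1 passes from 1.94 Å in the first minimum to 1.97 Å in the transition state and to 1.89 Å in the second minimum.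

OrbMol v2 imitates ωB97M-V/def2-TZVPD; a small network taught at this level on similar steps corrected its electronic energies. How many arrangements around the metal enter the energies? One arrangement of the ligands was computed. Barriers start from the starting minimum, as gas-phase electronic energy. The insertion requires a climb of 22.6 kcal/mol to the saddle point. A single starting conformer underlies the barrier. The step ends 1.4 kcal/mol below its start. Zero-point energy is not part of the electronic energies, and a hydrogen moves in this step.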